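Which bonds have to be made and which broken in `CC(=O)[CH:4]=[N+:2]=[N-:7].COC(=O)[C:8]#[N:6]>>COC(=O)[C:8]1=[N:6][N:7]=[N:2][C@H:4]1C(C)=O`? The step drawn here, read from left to right, is a 1,3-dipolar cycloaddition of a diazo compound to a nitrile. Two bonds have to be made, C4-C8 and N7-N6, and you will find none that breaks outright as drawn. So what are the two molecules? On the left you have a diazo compound, a chain of three atoms: C4, N2 and N7. C4 carries one hydrogen and an acetyl group, and a double bond joins it to N2. N2, in the middle of the chain, bears a formal plus charge, and N7, at its end, bears a formal minus charge. And the partner? It is a nitrile, with C8 triply bonded to N6. C8 carries a methyl ester group, and N6 carries nothing else. Where do the new bonds go? C4, the carbon end of the chain, bonds to C8, and N7, the nitrogen end, bonds to N6. At the saddle point the reacting atoms form a ring of five atoms. What becomes of the multiple bonds? C4-N2 drops to a single bond, and C8-N6 drops to a double bond. N2-N7 is drawn as a double bond on both sides of the arrow. And what stands on the right? A neutral five-membered ring of two carbons and three nitrogens, in which C4 is a stereocentre bearing its hydrogen and the acetyl group, and C8 bears the ester group. The geometries come from B3LYP-D3(BJ)/def2-SVP; the barriers, electronic energies in the gas phase, count from the separated molecules. -2.6 kcal/mol: by so much this step's barrier moves from M06-2X/def2-TZVP, 21.3 kcal/mol, to ωB97M-V/def2-TZVP, 18.7 kcal/mol. Over 44 steps of the class, computed alike, that change has a median of -1.7 kcal/mol; its middle eight tenths run from -2.8 kcal/mol to -1.0 kcal/mol: this step lies inside that span. For a next step of this class computed alike: add the class's median to the barrier at M06-2X/def2-TZVP and allow for 1.1 kcal/mol: in eight of ten or more of these steps the sum lay that near the barrier at ωB97M-V/def2-TZVP. For this step too the sum came within the allowance: 19.6 kcal/mol, 0.9 kcal/mol from its barrier at ωB97M-V/def2-TZVP; without the median added the miss is 2.6 kcal/mol; this step is one of the 44 steps counted.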